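How high is the barrier when an anilide of this kind turns about its amide bond, and what else moves on the way? The case is this amide: `c1c(cccc1)Sc1ccc[cH:5][c:3]1[NH:6][C:1](=[O:4])[CH2:8][N:7](C1CCCCC1)C`. No bond forms or breaks: this is a rotation around the carbon-nitrogen bond in an N-aryl amide. Its atoms carry the labels used below. Both energies and geometries were taken from OrbMol v2 (a neural network potential).

The moving bond is C1-N6. On the carbonyl side, C1 holds O4 and the methylene carbon C8, and C8 carries N7, a tertiary amine nitrogen with a methyl group and a cyclohexyl ring. On the other side, N6 holds H6 and C3, a carbon of a benzene ring. One ring neighbour of C3 is C5, which bears only hydrogen; the other bears a sulfur atom, and that sulfur leads on to a phenyl ring.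

The drawing leaves several matters open. Which group on N6 faces O4 at each end of the step? How do the two groups pass the carbonyl? Does N6 keep its bonds in a common plane throughout, or does it fold as the bond turns? Does C1-N6 itself stretch, and does C1-O4 answer? Do the neighbouring bonds, C8-C1 with its amine arm and N6-C3 with its sulfur-bearing ring, stay still or join the motion?

Take the sides first. In the first minimum C3 stands on the side of O4, and in the second minimum H6 does. At the transition state both groups on N6 lean toward O4, one on each face of the carbonyl plane. The torsions about the moving bond trace that passage. In the first minimum the torsion angle O4-C1-N6-H6 is about 175°, at the transition state 72°, in the second minimum about 15°. The torsion angle O4-C1-N6-C3 runs from about -5° in the first minimum to -67° in the transition state and to about 175° in the second minimum. The amide unit itself comes next. C1-N6 measures 1.44 Å at the transition state, against 1.37 Å in the first minimum and 1.38 Å in the second minimum. The angle sum at N6 moves from 360° through about 345° at the transition state to 358°. At the saddle point C1-O4 is 1.20 Å; it is 1.22 Å in the first minimum and 1.22 Å in the second minimum. OrbMol v2 was fitted to ωB97M-V in def2-TZVPD. C8-C1 turns as well on the way. The torsion N7-C8-C1-O4 reads 0° in the transition state, against about -55° in the first minimum and about 45° in the second minimum. A turn about N6-C3 comes with the motion. At the transition state the departure from flat about N6-C3 comes to about 20°; it is about 0° in the first minimum and about 70° in the second minimum.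

The energies come last. The measure is gas-phase electronic energy, from the starting minimum, if nothing else is said. The motion requires a climb of 14.9 kcal/mol in electronic energy to the saddle point and carries 14.0 kcal/mol as the free energy of activation at 298 K and one atmosphere (low modes after Grimme). The barrier is that of a single starting conformer. The ends of the step differ as well. The step ends 1.8 kcal/mol above its start in electronic energy. In free energy at 298 K the end lies at 2.3 kcal/mol against the start. The second minimum faces 13.1 kcal/mol in electronic energy for the reverse step. Just one of the two ways over the top was computed.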